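`CC[C:1](C)=[N+:7]=[N-:6].N#CC[CH:5]=[CH2:8]`

What has to be known before anything is said about this reaction? To begin with, which atoms take part. They are five, and at the transition state they form a ring of five atoms: C1, N7 and N6 from the diazo compound `CC[C:1](C)=[N+:7]=[N-:6]`, C5 and C8 from the alkene `N#CC[CH:5]=[CH2:8]`. C1 carries an ethyl and a methyl group and is drawn with a double bond to N7, which bears the formal positive charge. N6, at the end of the chain, bears the formal negative charge. In the alkene, C8 is the methylene end, and C5 carries the methylene group that leads to the cyano group.

The product `CC[C@:1]1(C)[N:7]=[N:6][C@H:5](CC#N)[CH2:8]1` tells what must happen. C1-C8 forms and N6-C5 forms, two new bonds in all. C1-N7 drops to a single bond, and C8-C5 drops to a single bond. The nitrogen atoms N7 and N6 stay joined, drawn with a double bond in the product ring.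

The drawing settles nothing beyond that. How high is the climb? Where on the path does the top lie? Do the bond changes come in one stage or in several? Each question needs a number or a computed fact, and each number needs its convention stated.

On the words used for the bonds: by bond order is meant the Wiberg bond order in the IAO basis, by charge the IAO charge. On the energies: the level is B3LYP-D3(BJ)/def2-SVP in the gas phase and the energies are given in electronic energy, unless something else is named; a barrier is counted from the complex of the two partners.

Now the path, from the reactant end. The thing to look at there is the distance between the two pairs of atoms that are to be joined, and what the energy is at that spot. 3% into the stretch of the path in which the bonds change, the electronic energy at B3LYP-D3(BJ)/def2-SVP in the gas phase stands at 4.5 kcal/mol above the complex of the two partners; C1-C8 is 2.66 Å long (bond order 0.06), N6-C5 is 2.69 Å long (0.05).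

Where does the top of the path lie? In the calculation, the transition state lies at 41% of the stretch of the path in which the bonds change. A sceptic asks how that position is to be graded, and here judged by how far the bond changes have come, the transition state is early.

Next, the two new bonds taken one by one, each with the place at which it reaches its midpoint. By the computed bond orders, C1-C8 is half changed at 50% of the stretch of the path in which the bonds change, and N6-C5 is half changed at 57% of that stretch. As for the shape of the whole change, along the path the bonds change in one stage.

What remains of the distances at the product end, and where does the energy stand there? The same two atom pairs are the ones to look at. 98% into the stretch of the path in which the bonds change, the electronic energy at B3LYP-D3(BJ)/def2-SVP in the gas phase stands at 24.3 kcal/mol below the complex of the two partners; C1-C8 is 1.61 Å long (bond order 0.94), N6-C5 is 1.65 Å long (0.88).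

The height of the climb is still open. The path itself has a 12.3 kcal/mol barrier in electronic energy above the complex of the two partners at B3LYP-D3(BJ)/def2-SVP in the gas phase. Does one method deserve trust on its own? A second energy on the same geometries yields a 13.9 kcal/mol barrier in electronic energy above the complex of the two partners at ωB97M-V/def2-TZVP//B3LYP-D3(BJ)/def2-SVP in the gas phase.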